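I start with what is drawn: `C[C:3](=[O:7])[N:9](c1ccncc1)[SiH3:6]>>C/[C:3]([O:7][SiH3:6])=[N:9]\c1ccncc1`. On the left, N9 carries three groups: the silyl group Si6, a pyridine ring bound through the ring carbon opposite its nitrogen, and the carbonyl carbon C3. C3 also bears a methyl group and a double bond to O7. On the right, Si6 sits on O7 and C3 has a double bond to N9. N9 and O7 both sit on C3, so Si6 only has to reach the neighbouring atom.

The step drawn here, read from left to right, is a 1,3-shift of a silyl group from nitrogen to oxygen.

I write down what must change. Si6-O7 forms. Si6-N9 breaks. C3-O7 drops to a single bond, and N9-C3 rises to a double bond.

What would one expect from the structures alone? The forecaster reasoned that silicon would expand its coordination readily. It pictured a pentacoordinate silicon at the saddle, bridging N9 and O7. The forecaster thought the pyridine ring would weaken the bond from N9 to silicon. The forecaster argued that the carbonyl oxygen would be a good donor toward silicon. The forecaster concluded that O7 should start bonding to Si6 while Si6-N9 still stood, and that Si6-O7 should lead. The forecaster judged that the stronger bond to oxygen would be offset by what the amide gave up. The two ends should then lie close in energy. The transition state should therefore sit near the middle of the path. The forecaster assumed that the flexible coordination at silicon would keep the cost of the saddle in check. The forecaster expected no intermediate. It pictured a single saddle crossed in one continuous motion.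

Now I fix my terms. The level is B3LYP-D3(BJ)/def2-SVP in the gas phase and the energies are given in electronic energy, unless something else is named; a barrier is counted from the minimum at the reactant end of the path. Charges are IAO charges and bond orders are Wiberg bond orders in the IAO basis.

I walk the path from the reactant end. Where does the transition state lie? The transition state comes at 42% of the stretch of the path in which the bonds change. As to position, the blind forecast that the transition state would be central holds: the two forming and breaking bonds have made 52% of their change in bond order at the transition state, on average: by that measure (under 40% early, over 60% late) it is central; where it lies on the way, in per cent of the stretch, is another measure.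

I look at Si6 now, with its bonds to O7 and N9. At 50% of the stretch of the path in which the bonds change the electronic energy at B3LYP-D3(BJ)/def2-SVP in the gas phase is 10.8 kcal/mol above the minimum at the reactant end of the path, with Si6-O7 at 1.88 Å (bond order 0.52), Si6-N9 at 2.10 Å (0.37).

Do Si6-O7 and Si6-N9 change together or one after the other? The blind forecast that Si6-O7 would change before Si6-N9 along the path stays open: the calculation does not settle it.

Now the shape of the whole path. The forecast that the path would run in one stage holds: the path runs in one stage.

I stay with Si6-O7 and Si6-N9 and move on. At 98% of the stretch of the path in which the bonds change the electronic energy at B3LYP-D3(BJ)/def2-SVP in the gas phase is 3.4 kcal/mol above the minimum at the reactant end of the path, with Si6-O7 at 1.74 Å (bond order 0.69), Si6-N9 at 2.58 Å (0.11). The point at 98% of that stretch is not the path's end: its energy stands 2.0 kcal/mol above the minimum at the product end of the path. The calculation gives a 1.4 kcal/mol reaction energy in electronic energy between the minima at the two ends of the path at B3LYP-D3(BJ)/def2-SVP in the gas phase.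

How high is the climb? One answer is a 10.2 kcal/mol barrier in electronic energy above the minimum at the reactant end of the path at ωB97M-V/def2-TZVP//B3LYP-D3(BJ)/def2-SVP in the gas phase. The path's own answer is an 11.6 kcal/mol barrier in electronic energy above the minimum at the reactant end of the path at B3LYP-D3(BJ)/def2-SVP in the gas phase. The blind forecast of 23.0 kcal/mol for the barrier in electronic energy above the minimum at the reactant end of the path at B3LYP-D3(BJ)/def2-SVP in the gas phase was 11.4 kcal/mol too high.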